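Both sides of this step keep the same fused core: a benzene ring sharing its edges with a pyrazole and with a pyrrole that carries a phenyl group and an ethyl ester. Here is the step: `[Au+:5]<-1(<-[C:3](#[C:4]1c1c(c2c(c(c(C(=O)OCC)[nH]2)-c2ccccc2)c2[nH]ncc21)[NH2:1])C)<-[C:2]1N(C=CN1C(C)C)C(C)C>>[Au:5](<-[C:2]1N(C=CN1C(C)C)C(C)C)[C:4]1=[C:3]([NH2+:1]c2c1c1c(c3c2[nH]c(c3-c2ccccc2)C(=O)OCC)[nH]nc1)C`. The step is the attack of an ortho heteroatom on an aryl alkyne bound to gold. At the start Au5 holds a diisopropyl imidazolylidene carbene. Both energies and geometries come from OrbMol v2 (a neural network potential). The other hold of Au5 is side-on, on the alkyne carbons C3 and C4. C3 carries a methyl group, C4 sits on the benzene ring, and the amino nitrogen N1 sits on the neighbouring ring carbon. By the drawing, C3-N1 forms while Au5-C3 breaks. Afterwards C3, C4, N1 and two benzene carbons make up a five-membered ring, N1 has two hydrogens, and Au5 sits on C4 alone. The system is a cation with one charge, treated without a counterion.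

The drawing gives only the two ends, and it leaves a few things open. How far apart are C3 and N1 when the step crests, and how much of the hold on C3 is left by then? At the top of the barrier C3-N1 is 2.27 Å, in the final form 1.52 Å. Au5-C3 stands at 2.73 Å at the top of the barrier, against 2.28 Å in the starting form and 3.06 Å in the final form. Does Au5 slide onto C4 as N1 comes in? Au5-C4 is 2.28 Å in the starting form, 2.09 Å at the top of the barrier and 2.05 Å in the final form. The angle Au5-C4-C3 passes from 74° through 107° at the top of the barrier to 128°. Does the alkyne stretch much before the ring is made? At the top of the barrier C4-C3 comes to 1.26 Å; it is 1.23 Å in the starting form and 1.34 Å in the final form. And does the carbene side notice any of this? At the top of the barrier Au5-C2 comes to 2.04 Å; it is 2.03 Å in the starting form and 2.06 Å in the final form. The angle C2-Au5-C4 moves from 175° at the top of the barrier to 177° in the final form.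

Energies last: what does the climb cost, and where does the step land? OrbMol v2 was fitted to ωB97M-V/def2-TZVPD, and a small network taught at that level on similar steps corrected the electronic energies. The electronic energies hold no zero-point energy. Counting starts at the first minimum, with gas-phase electronic energy. This step has a barrier of 17.7 kcal/mol. A single initial conformer lies behind the barrier. The step ends 1.1 kcal/mol below its start.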